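At the reactant end of the path stand two separate molecules, with the atoms that take part numbered on both sides of the scheme: `C/[N+:4]([O-:3])=[CH:9]/c1ccc(Cl)cc1.C[C:8]#[C:5]Br>>C[N:4]1[O:3][C:5](Br)=[C:8](C)[C@@H:9]1c1ccc(Cl)cc1`. As drawn, from left to right, this step is a 1,3-dipolar cycloaddition of a nitrone to an alkyne. In `C/[N+:4]([O-:3])=[CH:9]/c1ccc(Cl)cc1`, N4 carries a formal positive charge and a methyl group, O3 is bonded to N4 and carries a formal negative charge, and a double bond joins N4 to C9, the carbon that bears a hydrogen and the chlorinated benzene ring. In `C[C:8]#[C:5]Br`, a triple bond joins C8, which bears a methyl group, to C5, which bears bromine. At this end of the path, C9 and C8 are unconnected, and so are O3 and C5.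

The drawn product, `C[N:4]1[O:3][C:5](Br)=[C:8](C)[C@@H:9]1c1ccc(Cl)cc1`, holds a ring of five atoms: N4, O3, C5, C8 and C9. Two bonds form to close it, C9-C8 and O3-C5. C9-N4 drops to a single bond, and C8-C5 is drawn as a double bond in the ring. Neither N4 nor O3 carries a formal charge in that drawing. C5 keeps its bromine, C8 and N4 keep their methyl groups, C9 keeps the chlorinated ring, and C9 is drawn as a stereocentre. What the drawings leave open is how high the path climbs and where along it the transition state stands.

What follows is electronic energy at B3LYP-D3(BJ)/def2-SVP in the gas phase, with each barrier counted from the complex of the two partners, wherever nothing else is named. In addition, by bond order is meant the Wiberg bond order in the IAO basis. What separates C9 from C8, and O3 from C5, along the way? Once 23% of the stretch of the path in which the bonds change lies behind, the electronic energy at B3LYP-D3(BJ)/def2-SVP in the gas phase has come to 15.9 kcal/mol above the complex of the two partners; C9-C8 measures 2.49 Å (bond order 0.13), O3-C5 measures 2.24 Å (0.16). Where does the transition state lie? The transition state lies at 41% of the stretch of the path in which the bonds change. How high is it? The calculation gives the transition state an 18.9 kcal/mol barrier in electronic energy above the complex of the two partners at B3LYP-D3(BJ)/def2-SVP in the gas phase. Next to it stands a 21.3 kcal/mol barrier in electronic energy above the complex of the two partners at ωB97M-V/def2-TZVP//B3LYP-D3(BJ)/def2-SVP in the gas phase. How far have the two forming bonds come at that point? The two forming bonds have made 31% of their change in bond order at the transition state, on average: by that measure (under 40% early, over 60% late) it is early; where it lies on the way, in per cent of the stretch, is another measure. Along the path the bonds change in one stage. How do C9 and C8, O3 and C5 stand toward the close of the stretch? Once 97% of the stretch of the path in which the bonds change lies behind, the electronic energy at B3LYP-D3(BJ)/def2-SVP in the gas phase has come to 24.4 kcal/mol below the complex of the two partners; C9-C8 measures 1.63 Å (bond order 0.90), O3-C5 measures 1.44 Å (0.97). From the point at 97% of that stretch the energy has 14.2 kcal/mol yet to fall to the minimum at the product end of the path. The calculation assigns the step a reaction energy that comes to -38.6 kcal/mol in electronic energy between the minima at the two ends of the path at B3LYP-D3(BJ)/def2-SVP in the gas phase.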